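`CC(=O)N[c:1]1o[cH:4][cH:8][cH:7]1.FC[CH:9]=[O:3]>>CC(=O)N[C@:1]12O[C@H:4]([CH:8]=[CH:7]1)[O:3][C@H:9]2CF`

`CC[c:1]1o[cH:4][cH:8][cH:7]1.FC[CH:9]=[O:3]>>CC[C@@:1]12O[C@@H:4]([CH:8]=[CH:7]1)[O:3][C@@H:9]2CF`

The pair shown is made of two reactions of a single class: each time, from left to right as drawn, a hetero-Diels-Alder reaction of a diene with a heterodienophile.

Both reactions have fluoroacetaldehyde on the left-hand side, with C9 as its carbonyl carbon, O3 as its carbonyl oxygen and a fluoromethyl group on C9. Beside it stands a substituted furan, whose ring consists of C1, C7, C8, C4 and the ring oxygen. Each right-hand side is a single bicyclic molecule with C1 and C4 as bridgeheads, linked by three bridges: the ring oxygen, the pair C7 and C8, and the pair C9 and O3. Two bonds form in each reaction: C1-C9 and C4-O3. The atoms C1, C9, O3, C4, C8 and C7 now make up a ring of six atoms. C9-O3 drops to a single bond. In the furan ring, C1-C7 and C8-C4 each drop to a single bond, and C7-C8 rises to a double bond. The one group that is changed stands on C1: an acetamido group in the acetamido member, an ethyl group in the ethyl member. On the left-hand side it sits on a ring carbon of the furan, on the right-hand side on a bridgehead, and each of these is an atom whose bonds change.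

The structures of reactants and products were optimised once, at B3LYP-D3(BJ)/def2-SVP, and both levels use them; two reaction energies within 1.0 kcal/mol of each other are too close to call; otherwise the more negative one is named as the lower; both reaction energies are defined alike: the difference between the separate, relaxed molecules of the two sides, with the left-hand side subtracted; the reaction energies compared are electronic ones, for the gas phase.

The acetamido member has a reaction energy of 7.1 kcal/mol at B3LYP/def2-SVP, the ethyl member one of 8.2 kcal/mol: the acetamido member is lower in reaction energy by 1.1 kcal/mol.

For the reaction energy at B3LYP-D3(BJ)/def2-SVP the calculation returns -0.3 kcal/mol for the acetamido member and 0.8 kcal/mol for the ethyl member: a difference of 1.1 kcal/mol, and the acetamido member lies lower.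

The ethyl member's reaction energy less the acetamido member's equals the energy of an exchange on paper, in which the ethyl member's reaction runs forwards and the acetamido member's backwards.

From B3LYP/def2-SVP to B3LYP-D3(BJ)/def2-SVP, -7.4 kcal/mol is the shift of the acetamido member's reaction energy and -7.4 kcal/mol that of the ethyl member's: the difference stays at +1.1 kcal/mol, the same to the tenth.

For this class the count runs over 1,499 pairs, which draw on 1,358 reactions: a reaction energy shifts by 6.8 kcal/mol in the median, a difference by 0.4 kcal/mol (sizes only); eight in ten differences change by 1.3 kcal/mol at most; of 1,148 pairs with a lower member at B3LYP/def2-SVP, that member is still the lower at B3LYP-D3(BJ)/def2-SVP in 1,013, the other one in 6, and the call is too close in 129; this pair is one of the pairs counted for the class.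

For one more pair from the class, no correction is applied: the difference at B3LYP/def2-SVP is taken over at B3LYP-D3(BJ)/def2-SVP, and eight times out of ten that misses by 1.3 kcal/mol or less; in 1,013 of the 1,148 ranked pairs the lower member stays the same; single reaction energies are shifted at least twice as much, 6.8 kcal/mol against 0.4 kcal/mol in the median; the 1.3 kcal/mol reflects how the differences scatter, not how accurate either level is.

In this pair the difference is the same to the tenth at both settings, within the rule's 1.3 kcal/mol; the ranking is the same both times: the acetamido member lies lower at B3LYP/def2-SVP and at B3LYP-D3(BJ)/def2-SVP.

How often such an estimate holds was counted on some computed cases of the class; for further cases it may hold less often.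

On the same geometries ωB97M-V/def2-TZVP gives reaction energies of -4.0 kcal/mol for the acetamido member and -2.5 kcal/mol for the ethyl member. Whether the step for the ethyl member is uphill or downhill therefore depends on the level.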